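`C/[N:6]=[N+:5](\C)[N-:2]c1ccc(F)cc1.Cl[C:7]#[CH:3]`

Five atoms make up the ring in which the bonds change: N6, N5 and N2 from one molecule, C7 and C3 from the other. The reaction as drawn is `C/[N:6]=[N+:5](\C)[N-:2]c1ccc(F)cc1.Cl[C:7]#[CH:3]>>C[N:6]1[N:5](C)[N:2](c2ccc(F)cc2)[C:7](Cl)=[CH:3]1`. The step drawn here, read from left to right, is a 1,3-dipolar cycloaddition of an azimine to an alkyne.

When I read a scheme like this, I start with which ends meet. On the left stands a chain of three nitrogens, with a methyl group on N6, a methyl group on N5 and a fluorophenyl ring on N2. The positive charge is drawn on N5 and the negative charge on N2. The partner is a very small molecule: C7 carries the chlorine, C3 carries the hydrogen, and a triple bond joins them.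

Two bonds form, N6-C3 and N2-C7. The two end atoms of the chain take up the two alkyne carbons, and N5 in the middle gets no new bond. As drawn, N6-N5 drops to a single bond, and C3-C7 stands as a double bond in the ring on the right. C7 is joined to N2 there, so the chlorine sits beside the nitrogen that carries the fluorophenyl ring. C3 keeps its hydrogen, and the product is drawn without formal charges. Its ring has five members, three nitrogens in a row and two carbons.

Now to the calculation, and a word on the numbers to come. What follows is electronic energy at B3LYP-D3(BJ)/def2-SVP in the gas phase wherever nothing else is named, with each barrier counted from the complex of the two partners. Bond orders are Wiberg bond orders in the IAO basis.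

The atoms to watch on the climb are N6 and C3 on one side, N2 and C7 on the other. At 25% of the stretch of the path in which the bonds change the electronic energy at B3LYP-D3(BJ)/def2-SVP in the gas phase is 16.2 kcal/mol above the complex of the two partners, with N6-C3 at 2.18 Å (bond order 0.23), N2-C7 at 2.44 Å (0.15).

Where does the transition state lie? The transition state lies at 37% of the stretch of the path in which the bonds change.

How far have the bond changes come at that point? Judged by how far the bond changes have come at the transition state, 29% on average (under 40% early, over 60% late), the transition state is early; the per cent of the stretch says where it lies on the way, which is another measure.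

How high is the barrier that a chemist has to pay for? The climb comes out as a barrier of 17.9 kcal/mol in electronic energy above the complex of the two partners at B3LYP-D3(BJ)/def2-SVP in the gas phase. Beside it stands a barrier of 20.4 kcal/mol in electronic energy above the complex of the two partners at ωB97M-V/def2-TZVP//B3LYP-D3(BJ)/def2-SVP in the gas phase. The path has a single stage.

What lengths do the two new bonds reach on the way down? At 98% of the stretch of the path in which the bonds change the electronic energy at B3LYP-D3(BJ)/def2-SVP in the gas phase is 35.6 kcal/mol below the complex of the two partners, with N6-C3 at 1.44 Å (bond order 1.08), N2-C7 at 1.55 Å (0.92). At 98% of that stretch the path is not yet at its end: the energy there lies 10.8 kcal/mol above the minimum at the product end of the path. The step as a whole has a reaction energy of -46.4 kcal/mol in electronic energy between the minima at the two ends of the path at B3LYP-D3(BJ)/def2-SVP in the gas phase.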